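`O=C(C(F)(F)F)[C:3](/[CH:1]=[CH:8]/COC[CH:6]=[CH2:9])=[CH2:5]`

Which bonds have to be made and which have to be broken, among C8-C6, C5-C9, C1-C3, C8-C1, C3-C5 and C6-C9, in `O=C(C(F)(F)F)[C:3](/[CH:1]=[CH:8]/COC[CH:6]=[CH2:9])=[CH2:5]>>O=C(C(F)(F)F)[C:3]1=[CH:1][C@H:8]2COC[C@H:6]2[CH2:9][CH2:5]1`?

As drawn, from left to right, this step is an intramolecular Diels-Alder reaction.

Two bonds form, C8-C6 and C5-C9. No bond breaks outright: the other four change their order. C8-C1 drops to a single bond, C3-C5 drops to a single bond, and C6-C9 drops to a single bond. C1-C3 rises to a double bond.

What does the reactant hold? It is one open-chain molecule that carries both reacting units. C5, C3, C1 and C8 make up the diene, with its double bonds at C3-C5 and C8-C1, joined through the single bond C1-C3. The second unit is the terminal double bond between C6 and C9.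

What sits at each reacting atom? C5 is a methylene end. C3 carries a carbonyl group whose carbon bears the trifluoromethyl group. C1 bears one hydrogen. C8 bears one hydrogen and the tether, which runs through a methylene, an ether oxygen and a second methylene to C6. C6 bears one hydrogen besides the tether, and C9 is a methylene end.

What is new in the product? Two rings share the new bond C8-C6. One is a six-membered carbocycle of C3, C1, C8, C6, C9 and C5, with its one double bond at C1-C3 and the carbonyl group still on C3. The other is a five-membered ring of C8, C6 and the three tether atoms. C8 and C6 are now stereocentres, and C5 and C9 are ring methylenes.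

Barriers from the reactant at its lowest located minimum, in electronic energy, in the gas phase, on geometries optimised at B3LYP-D3(BJ)/def2-SVP.

This step's barrier is 20.9 kcal/mol at B3LYP/def2-SVP and 13.8 kcal/mol at B3LYP-D3(BJ)/def2-SVP: it moves by -7.1 kcal/mol.

The class's own record, 329 steps computed alike: a median move of -7.3 kcal/mol, eight of ten from -9.0 kcal/mol to -4.6 kcal/mol: this step lies inside that span.

What to allow for on a next step of this class computed alike: 2.7 kcal/mol around the barrier at B3LYP/def2-SVP with the class's median added, as in eight of ten or more of these steps.

Held against this step: the sum, 13.6 kcal/mol, lies 0.2 kcal/mol from the barrier at B3LYP-D3(BJ)/def2-SVP, 13.8 kcal/mol: inside the allowance.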